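`C1CC[S:9]CC1.CCC[CH2:7][Cl:1]`

Let us start with what is on the board. S9 sits in a saturated six-membered ring, the one sulfur among five carbons, and each of its two neighbours is a ring methylene group. C7 is the end carbon of a butyl chain: it carries two hydrogens, a propyl tail and Cl1. Here is the step as drawn: `C1CC[S:9]CC1.CCC[CH2:7][Cl:1]>>CCC[CH2:7][S+:9]1CCCCC1.[Cl-:1]`. The step drawn here, read from left to right, is a bimolecular alkylation of a sulfide by an alkyl halide to a sulfonium salt. In the drawing S9-C7 forms and C7-Cl1 breaks. On the right side S9 carries three carbons and a formal positive charge, and Cl1 stands alone as an anion.

What would we look for, given only these structures? The forecaster reasoned that two neutral partners would become an ion pair, so that charge separation would build along the path. It thought the medium would stabilise the developing ions only in part. The forecaster concluded that a neutral sulfur attacking a primary chloride would face a real climb from the complex, and it committed to one figure for that barrier. The forecaster pictured one displacement, with the making and the breaking coupled through a single transition state. The forecaster expected S9-C7 to form somewhat ahead of the loss of C7-Cl1, because it judged chloride only a moderate leaving group and the sulfur a neutral nucleophile. It also expected a transition state roughly midway, with both partial bonds present. The forecaster concluded that the path would run smoothly in a single stage, with no hidden intermediate.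

Before any height goes on the board, we fix the terms: energies are given in electronic energy at B3LYP-D3(BJ)/ma-def2-SVP (with p functions on hydrogen) in a conductor-like polarizable continuum model of acetonitrile, unless something else is named, and a barrier is counted from the complex of the two partners; the geometries were optimised in that medium too. By bond order is meant the Wiberg bond order in the IAO basis, by charge the IAO charge.

We keep our eyes on S9-C7 and C7-Cl1 and walk the path from the reactant end. At 1% of the stretch of the path in which the bonds change the electronic energy at B3LYP-D3(BJ)/ma-def2-SVP (with p functions on hydrogen) in a conductor-like polarizable continuum model of acetonitrile is 6.3 kcal/mol above the complex of the two partners, with S9-C7 at 2.97 Å (bond order 0.04), C7-Cl1 at 1.93 Å (0.87).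

Where does the transition state lie? The transition state lies at 45% of the stretch of the path in which the bonds change. The blind forecast that the transition state would be central holds: judged by how far the bond changes have come at the transition state, 46% on average (under 40% early, over 60% late), the transition state is central; the per cent of the stretch says where it lies on the way, which is another measure.

How high is the climb? The calculation gives a barrier in electronic energy above the complex of the two partners at ωB97M-V/def2-TZVP//B3LYP-D3(BJ)/ma-def2-SVP (with p functions on hydrogen) in a conductor-like polarizable continuum model of acetonitrile that comes to 23.5 kcal/mol. Beside it stands a barrier in electronic energy above the complex of the two partners at B3LYP-D3(BJ)/ma-def2-SVP (with p functions on hydrogen) in a conductor-like polarizable continuum model of acetonitrile that comes to 16.1 kcal/mol. The blind forecast of 24.0 kcal/mol for the barrier in electronic energy above the complex of the two partners at B3LYP-D3(BJ)/ma-def2-SVP (with p functions on hydrogen) in a conductor-like polarizable continuum model of acetonitrile lies 7.9 kcal/mol over the calculated value.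

Next we return to the bonds S9-C7 and C7-Cl1. At 49% of the stretch of the path in which the bonds change the electronic energy at B3LYP-D3(BJ)/ma-def2-SVP (with p functions on hydrogen) in a conductor-like polarizable continuum model of acetonitrile is 15.9 kcal/mol above the complex of the two partners, with S9-C7 at 2.51 Å (bond order 0.40), C7-Cl1 at 2.45 Å (0.38). At 49% of that stretch the path is not yet at its end: the energy there lies 26.5 kcal/mol above the minimum at the product end of the path. Overall we have a reaction energy in electronic energy between the minima at the two ends of the path at B3LYP-D3(BJ)/ma-def2-SVP (with p functions on hydrogen) in a conductor-like polarizable continuum model of acetonitrile that comes to -10.6 kcal/mol. The blind forecast that S9-C7 would change before C7-Cl1 along the path is one that the numbers lean against: the bond orders put C7-Cl1 ahead, though not by enough on every measure for a firm call. As for the shape of the path, the forecast that the path would run in one stage holds: along the path the bonds change in one stage.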